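Notes to self on one saddle point: `C1CC1[N+:1](=[CH2:2])[O-:5].COC(=O)C[C:7]#[CH:4]>>COC(=O)C[C:7]1=[CH:4][CH2:2][N:1](C2CC2)[O:5]1`. On the nitrone `[CH2:2]=[N+:1]([O-:5])C1CC1`, N1 carries a cyclopropyl group and a formal positive charge, O5 is bonded to N1 and has a formal negative charge, and C2 is a methylene end, drawn double to N1. On the other partner, `[CH:4]#[C:7]CC(=O)OC`, C4 is the terminal carbon with its one hydrogen, and C7 carries a methylene group that leads on to the methyl ester group. The ester carbon is therefore one atom removed from C7.

Now the right-hand side, `COC(=O)C[C:7]1=[CH:4][CH2:2][N:1](C2CC2)[O:5]1`. Two bonds form, C2-C4 and O5-C7. C2-N1 is drawn double on the left and single on the right; C4-C7 is drawn triple on the left and double on the right. The formal charges on N1 and O5 are gone. The product holds a ring of five atoms: O5, N1, C2, C4 and C7. The cyclopropyl group stays on N1, and the ester arm stays on C7.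

As drawn, from left to right, this step is a 1,3-dipolar cycloaddition of a nitrone to an alkyne.

In the calculation, the reacting atoms at the saddle point form a ring of five atoms. That saddle point and the minima on both sides were optimised at B3LYP-D3(BJ)/def2-SVP, and every other level here is a single point on those structures. Note for later: each barrier below carries the name of its level.

What barrier belongs to this saddle point? How far does the number differ from level to level, and in which direction? And what happens to the reaction energy across the same levels?

Convention for these notes: unless something else is named, an energy here is an electronic energy at B3LYP-D3(BJ)/def2-SVP in the gas phase and a barrier is counted from the separated molecules.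

Keep the basis set and change the functional: with B3LYP-D3(BJ)/def2-SVP as the reference, PBE0-D3(BJ)/def2-SVP//B3LYP-D3(BJ)/def2-SVP gives a barrier, counted from the separated molecules, that is 1.1 kcal/mol lower, in electronic energy in the gas phase. Keep that functional and change the basis set: with B3LYP-D3(BJ)/def2-SVP as the reference, PBE0-D3(BJ)/def2-TZVP//B3LYP-D3(BJ)/def2-SVP gives a barrier, counted from the separated molecules, that is 3.5 kcal/mol higher, in electronic energy in the gas phase. Keep that basis set and change the functional again: with B3LYP-D3(BJ)/def2-SVP as the reference, ωB97X-D/def2-TZVP//B3LYP-D3(BJ)/def2-SVP gives a barrier, counted from the separated molecules, that is 7.8 kcal/mol higher, in electronic energy in the gas phase.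

For the heights themselves, taken level by level, one set of structures, the saddle point and the minima on both sides as optimised at B3LYP-D3(BJ)/def2-SVP, gives a barrier in electronic energy above the separated molecules in the gas phase of 5.4 kcal/mol at B3LYP-D3(BJ)/def2-SVP, 4.3 kcal/mol at PBE0-D3(BJ)/def2-SVP, 8.9 kcal/mol at PBE0-D3(BJ)/def2-TZVP and 13.2 kcal/mol at ωB97X-D/def2-TZVP.

Now the product end of the step, taken through the levels in the same sequence. The geometry's own level comes with a reaction energy that comes to -53.1 kcal/mol in electronic energy between the separate, relaxed molecules of the two sides at B3LYP-D3(BJ)/def2-SVP in the gas phase. Next stands a reaction energy that comes to -60.7 kcal/mol in electronic energy between the separate, relaxed molecules of the two sides at PBE0-D3(BJ)/def2-SVP//B3LYP-D3(BJ)/def2-SVP in the gas phase. Then comes a reaction energy that comes to -55.6 kcal/mol in electronic energy between the separate, relaxed molecules of the two sides at PBE0-D3(BJ)/def2-TZVP//B3LYP-D3(BJ)/def2-SVP in the gas phase. The sequence closes with a reaction energy that comes to -52.4 kcal/mol in electronic energy between the separate, relaxed molecules of the two sides at ωB97X-D/def2-TZVP//B3LYP-D3(BJ)/def2-SVP in the gas phase.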